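A: Start with the drawn reactant, `[CH2:6]=[CH:7][C:2](=[OH+])/[CH:8]=[CH:4]/[c:1]1ccco1`. C2 carries the oxygen with its proton and the formal positive charge. On one side of C2 stands C7, whose vinyl group ends in the methylene carbon C6. On the other side stands C8, whose double bond runs to C4, and C4 holds the furan ring through C1.

B: So the two alkene ends, C6 and C4, are the atoms that can meet?

A: Yes. The product `O[C:2]1=[CH:8][C@H:4]([c:1]2ccco2)[CH2:6][CH+:7]1` is a five-membered carbocycle with the furan ring as a substituent. One new bond forms, C6-C4. C6-C7 drops to a single bond, C8-C4 drops to a single bond, and C2-C8 rises to a double bond. The drawn product has a hydroxyl group on C2 and the formal positive charge on C7.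

B: Where do the structures of this step come from?

A: The saddle point and the minima on both sides were optimised at B3LYP-D3(BJ)/def2-SVP. Two further levels are single points on those structures.

B: Then two questions stay open. How high is the barrier to closing C6-C4? And how far does that number differ from level to level?

A: What follows is electronic energy at B3LYP-D3(BJ)/def2-SVP in the gas phase wherever nothing else is named, with each barrier counted from the minimum at the reactant end of the path.

B: Take the levels one at a time. What happens on going to M06-2X/def2-TZVP?

A: In electronic energy in the gas phase, the change from B3LYP-D3(BJ)/def2-SVP to M06-2X/def2-TZVP//B3LYP-D3(BJ)/def2-SVP lowers the barrier, counted from the minimum at the reactant end of the path, by 1.6 kcal/mol.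

B: And on going to ωB97X-D/6-311+G(d,p)?

A: In electronic energy in the gas phase, the change from B3LYP-D3(BJ)/def2-SVP to ωB97X-D/6-311+G(d,p)//B3LYP-D3(BJ)/def2-SVP lowers the barrier, counted from the minimum at the reactant end of the path, by 2.9 kcal/mol.

B: Now the barriers themselves, in the same order, starting from the level of the geometry.

A: The barrier in electronic energy above the minimum at the reactant end of the path in the gas phase, always with the saddle point and the minima on both sides as optimised at B3LYP-D3(BJ)/def2-SVP, comes to 27.1 kcal/mol at B3LYP-D3(BJ)/def2-SVP, 25.5 kcal/mol at M06-2X/def2-TZVP and 24.1 kcal/mol at ωB97X-D/6-311+G(d,p).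

B: That leaves the two minima at the ends of the path. What separates the open reactant from the ring product?

A: The calculation finds a reaction energy in electronic energy between the minima at the two ends of the path at B3LYP-D3(BJ)/def2-SVP in the gas phase that comes to 18.8 kcal/mol. Next comes a reaction energy in electronic energy between the minima at the two ends of the path at M06-2X/def2-TZVP//B3LYP-D3(BJ)/def2-SVP in the gas phase that comes to 16.9 kcal/mol. Then comes a reaction energy in electronic energy between the minima at the two ends of the path at ωB97X-D/6-311+G(d,p)//B3LYP-D3(BJ)/def2-SVP in the gas phase that comes to 13.9 kcal/mol.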